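The question is how high the barrier of this step stands at several levels of theory, with the saddle point and the minima on both sides optimised at one level. The furan `CO[c:8]1[cH:2][cH:9][cH:4]o1` carries a methoxy group on C8, and C8 is bonded to the ring oxygen. That oxygen is also bonded to C4, which carries a hydrogen. The partner `[O:3]=[CH:1]Cc1ccoc1` is an aldehyde: C1 carries a hydrogen, is double-bonded to O3 and is attached to a methylene group, and that methylene group leads on to a furan ring of its own. The step as drawn is `CO[c:8]1o[cH:4][cH:9][cH:2]1.c1cc(C[CH:1]=[O:3])co1>>CO[C@:8]12O[C@H:4]([CH:9]=[CH:2]1)[C@@H:1](Cc1ccoc1)[O:3]2`. The step drawn here, read from left to right, is a hetero-Diels-Alder reaction of a diene with a heterodienophile. Two bonds form, C4-C1 and C8-O3. C1-O3 drops to a single bond, C4-C9 drops to a single bond, C2-C8 drops to a single bond, and C9-C2 rises to a double bond. The saddle point and the minima on both sides were optimised at B3LYP-D3(BJ)/def2-SVP, and every other level here is a single point on those geometries. At the saddle point the reacting atoms form a ring of six atoms, and the transition state is exo. How high is the barrier at the level of the geometries, what sign has the reaction energy, and what does each other level give for the two?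

Unless the sentence names something else, read every energy as electronic energy at B3LYP-D3(BJ)/def2-SVP in the gas phase and every barrier as measured from the separated molecules. The step has a barrier of 11.9 kcal/mol at B3LYP-D3(BJ)/def2-SVP in the gas phase, in electronic energy, above the separated molecules. Its two sides are separated by a -3.3 kcal/mol reaction energy at B3LYP-D3(BJ)/def2-SVP in the gas phase, in electronic energy, between the separate, relaxed molecules of the two sides.

What happens when the geometries stay as they are and the basis set alone changes? On those geometries the step has a barrier of 16.0 kcal/mol at B3LYP-D3(BJ)/def2-TZVP//B3LYP-D3(BJ)/def2-SVP in the gas phase, in electronic energy, above the separated molecules. For the two sides the result is a 2.0 kcal/mol reaction energy at B3LYP-D3(BJ)/def2-TZVP//B3LYP-D3(BJ)/def2-SVP in the gas phase, in electronic energy, between the separate, relaxed molecules of the two sides. With B3LYP-D3(BJ)/def2-SVP as the reference, B3LYP-D3(BJ)/def2-TZVP//B3LYP-D3(BJ)/def2-SVP gives a barrier, counted from the separated molecules, that is 4.1 kcal/mol higher, in electronic energy in the gas phase.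

Next comes another functional, with another basis set. On the same geometries the step has a barrier of 11.9 kcal/mol at M06-2X/6-31G(d)//B3LYP-D3(BJ)/def2-SVP in the gas phase, in electronic energy, above the separated molecules. For the two sides the calculation has a -11.2 kcal/mol reaction energy at M06-2X/6-31G(d)//B3LYP-D3(BJ)/def2-SVP in the gas phase, in electronic energy, between the separate, relaxed molecules of the two sides. From B3LYP-D3(BJ)/def2-SVP to M06-2X/6-31G(d)//B3LYP-D3(BJ)/def2-SVP the barrier, counted from the separated molecules, moves by 0.0 kcal/mol: the two values count as about the same; both barriers are in electronic energy in the gas phase.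

What remains is a third functional. Once more on those geometries, the step has a barrier of 11.8 kcal/mol at PBE0-D3(BJ)/def2-TZVP//B3LYP-D3(BJ)/def2-SVP in the gas phase, in electronic energy, above the separated molecules. The two sides stand at a -7.2 kcal/mol reaction energy at PBE0-D3(BJ)/def2-TZVP//B3LYP-D3(BJ)/def2-SVP in the gas phase, in electronic energy, between the separate, relaxed molecules of the two sides. With B3LYP-D3(BJ)/def2-SVP as the reference, PBE0-D3(BJ)/def2-TZVP//B3LYP-D3(BJ)/def2-SVP moves the barrier, counted from the separated molecules, by no more than 0.1 kcal/mol, in electronic energy in the gas phase: the two values count as about the same.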